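Question: when the six-membered lactone `O=[C:8]1[CH2:4][C:2](C(F)(F)F)=[CH:7][C@@H:1](c2ccccc2)[O:5]1` gives off carbon dioxide, how high is the barrier on the path to the E-alkene and on the path to the Z-alkene, and what sets the two transition states apart?

Answer. The phenyl group sits on C1, the saturated ring carbon that also carries one hydrogen and the ring oxygen O5. The trifluoromethyl group sits on C2, which is joined by the ring double bond to C7, and C7 is joined to C1. C4 is the ring methylene, placed between C2 and the carbonyl carbon C8, and O5 closes the ring to C8.

The reaction on the E-alkene path is `O=[C:8]1[CH2:4][C:2](C(F)(F)F)=[CH:7][C@@H:1](c2ccccc2)[O:5]1>>O=[C:8]=[O:5].FC(F)(F)[C:2](=[CH2:4])/[CH:7]=[CH:1]/c1ccccc1`. Both paths break the same two bonds, C1-O5 and C4-C8. The atoms C8 and O5 leave as carbon dioxide, and O5-C8 rises to a double bond. C4-C2 rises to a double bond, C7-C1 rises to a double bond, and C2-C7 drops to a single bond. The paths part at the geometry of the C7-C1 double bond of the diene, E in `C=C(/C=C/c1ccccc1)C(F)(F)F` and Z in `C=C(/C=C\c1ccccc1)C(F)(F)F`.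

From the structures one would expect the phenyl group on C1 to mark the fork. The forecaster reasoned that a pseudoequatorial phenyl group would turn outward and end up trans on the C7-C1 double bond. The forecaster reasoned that the Z-alkene path would need a pseudoaxial phenyl group tucked over the ring toward the departing carbon dioxide. It argued that this phenyl group would press against the leaving fragment and the hydrogens on C4. The forecaster thought that the cis arrangement of the diene would already be felt at the transition state. The forecaster expected that the E-alkene path would have the lower barrier and guessed a value for the gap.

Unless something else is named, an energy here is an electronic energy at ωB97M-V/def2-TZVP on geometries from B3LYP-D3(BJ)/def2-SVP in the gas phase, and a barrier is counted from the reactant at its lowest located minimum. The blind forecast that the E-alkene path would have the lower barrier holds: the barrier in electronic energy above the reactant at its lowest located minimum at ωB97M-V/def2-TZVP//B3LYP-D3(BJ)/def2-SVP in the gas phase on the Z-alkene path, 48.1 kcal/mol, is higher than that on the E-alkene path, 41.2 kcal/mol. Now the size of the gap: the blind forecast of 3.5 kcal/mol for the gap by which the E-alkene path would lie below the other, both barriers taken in electronic energy above the reactant at its lowest located minimum at ωB97M-V/def2-TZVP//B3LYP-D3(BJ)/def2-SVP in the gas phase, came out 3.4 kcal/mol too small.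

The E-alkene path is favoured over the Z-alkene path, of the paths computed: the barrier in electronic energy above the reactant at its lowest located minimum at ωB97M-V/def2-TZVP//B3LYP-D3(BJ)/def2-SVP in the gas phase of the Z-alkene path lies 6.9 kcal/mol above that of the E-alkene path.

Turning to the transition states themselves, bond orders are Wiberg bond orders in the IAO basis, at B3LYP-D3(BJ)/def2-SVP. The transition state is central in both paths. The two paths are about the same in the mean share of their change in bond order that the two breaking bonds have made and the share of its change in bond order that C1-O5 has made, all at the transition state. Next comes the carbon-carbon bond that breaks: the share of its change in bond order that C4-C8 has made at the E-alkene transition state, 33%, is smaller than that at the Z-alkene transition state, 39%. C1-O5 is further along than C4-C8 at the E-alkene transition state, and at the Z-alkene transition state, C1-O5 is further along than C4-C8. Put as one number, the synchronicity at the Z-alkene transition state, 0.68, is larger than that at the E-alkene transition state, 0.61.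

On the product side, the reaction energy in electronic energy between the separate, relaxed molecules of the two sides at ωB97M-V/def2-TZVP//B3LYP-D3(BJ)/def2-SVP in the gas phase on the Z-alkene path, 3.4 kcal/mol, is higher than that on the E-alkene path, 0.1 kcal/mol. Set beside the barriers above, the barrier in electronic energy above the reactant at its lowest located minimum at B3LYP-D3(BJ)/def2-SVP in the gas phase on the Z-alkene path, 39.9 kcal/mol, is higher than that on the E-alkene path, 33.2 kcal/mol.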